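Problem. Take the rearrangement `C=[c:6]1[c:4](=O)/[c:5]1=[CH:8]/C>>C=[C:6]1[CH:8](C)[C:5]1=[C:4]=O`. How high is the barrier above the reactant, and where does the transition state lie between the two sides? Give the answer in the following convention. The saddle point and the energies are the RGD1 data set's: electronic energies at B3LYP-D3/TZVP in the gas phase, each side as the set optimised it. The set assigned the saddle point to this reaction with a trained classifier and reports no path followed from it at a DFT level. Bond orders (Wiberg, IAO basis) and IAO charges are ours, at B3LYP-D3(BJ)/def2-SVP on the set's geometries.

Solution. Read the structures before anything else. In the reactant, C4, C5 and C6 make a three-membered ring; C4 carries the carbonyl oxygen, C6 an exocyclic methylene group, and C5 an exocyclic double bond to C8, which bears a methyl group. In the product the three-membered ring is made of C5, C6 and C8, and C4 stands outside it as the middle carbon of a ketene unit on C5. So C6-C8 forms and C4-C6 breaks. C5-C8 drops to a single bond. The reacting atoms C4, C5, C6 and C8 form a ring of four atoms at the transition state.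

What does the geometry look like there? The optimised saddle point has 2.00 Å for C6-C8 and 1.50 Å for C4-C6 at the transition state. How much has each of these bonds changed? In terms of bond order, C6-C8 stands at 42% of its change in bond order, and C4-C6 stands at 14% of its change in bond order. Which of the two has come further? Setting the shares side by side, at the transition state, C6-C8 is further along than C4-C6. Where does that place the saddle point? As a mean, on average the two forming and breaking bonds stand at 28% of their change in bond order at the transition state, and the transition state is early.

How high is the climb? The calculation finds a 43.3 kcal/mol barrier above the reactant. How do the two sides compare in energy? The computed result is a -8.9 kcal/mol reaction energy. The way back then has a 52.1 kcal/mol reverse barrier above the product.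

In short: a barrier of 43.3 kcal/mol above the reactant at B3LYP-D3/TZVP; an early transition state.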